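`C[Si](C)(C)[C:3]1=[C:8](Cl)[CH2:5][O:4][C:2](=O)[CH2:1]1>>C[Si](C)(C)[C:3]([C:8](Cl)=[CH2:5])=[CH2:1].O=[C:2]=[O:4]`

`CO[C:3]1=[C:8](Cl)[CH2:5][O:4][C:2](=O)[CH2:1]1>>CO[C:3]([C:8](Cl)=[CH2:5])=[CH2:1].O=[C:2]=[O:4]`

The two reactions drawn here belong to one class: read from left to right, each is a retro-hetero-Diels-Alder loss of carbon dioxide from a 3,6-dihydro-2-pyranone to a diene.

One thing differs between the two structures: the trimethylsilyl member carries a trimethylsilyl group on C3, bound through silicon, and the methoxy member carries a methoxy group there, bound through oxygen. The rest of the drawing is common to both. Each reactant is a six-membered ring that runs C1, C2, O4, C5, C8, C3 and closes back to C1. C2 is a carbonyl carbon, O4 is the ring oxygen, and C1 and C5 are methylene carbons. C3 and C8 share the ring double bond, and C8 bears a chlorine. Two bonds break: C1-C2 and C5-O4. No bond forms between atoms that were unbonded in the reactant. C3-C8 drops to a single bond, while C1-C3, C8-C5 and O4-C2 each rise to a double bond. The changed group sits on C3, an atom that neither gains nor loses a bonded neighbour. C3 is directly bonded to C1, which loses its bond to C2. C2 leaves with O4 and its carbonyl oxygen as carbon dioxide. The other product is an open-chain diene with double bonds C1-C3 and C8-C5, chlorine on C8, and the trimethylsilyl or methoxy group on C3.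

At 1.0 kcal/mol or less a gap counts as too close to call; one set of geometries, from B3LYP-D3(BJ)/def2-SVP, serves both levels; the two barriers have one kind of zero: the reactant at its lowest located minimum; the barriers are told in electronic energy, in the gas phase. The trimethylsilyl member comes to a barrier of 41.3 kcal/mol at B3LYP-D3(BJ)/def2-SVP, the methoxy member to one of 32.5 kcal/mol; the methoxy member's is the lower by 8.8 kcal/mol. The trimethylsilyl member's barrier stands at 47.1 kcal/mol and the methoxy member's at 35.8 kcal/mol at ωB97M-V/def2-TZVP; the methoxy member's is the lower by 11.3 kcal/mol. Going from B3LYP-D3(BJ)/def2-SVP to ωB97M-V/def2-TZVP, the barrier of the trimethylsilyl member moves by +5.8 kcal/mol, that of the methoxy member by +3.3 kcal/mol: the gap (the methoxy member's barrier less the trimethylsilyl member's) goes from -8.8 kcal/mol to -11.3 kcal/mol and so moves by 2.5 kcal/mol. For the 387 pairs counted in this class, which 306 reactions make up, the median size of a barrier's move is 5.7 kcal/mol, that of a gap's move 0.6 kcal/mol; 1.3 kcal/mol or less holds for eight of ten gaps; counted over the 267 pairs whose gap is called at B3LYP-D3(BJ)/def2-SVP: the same order at ωB97M-V/def2-TZVP in 226, the other order in none, too close to call in 41; this pair is one of those counted. Turning to a further pair of the class, carry the gap over from B3LYP-D3(BJ)/def2-SVP to ωB97M-V/def2-TZVP unchanged and allow 1.3 kcal/mol, which covers eight cases of ten; a barrier by itself moves by 5.7 kcal/mol in the median, at least twice as far as a gap (0.6 kcal/mol); none of these numbers says how accurate either level is. The gap of this pair moves by 2.5 kcal/mol, which lies beyond the 1.3 kcal/mol of eight in ten; and the order stands: the lower barrier is the methoxy member's at B3LYP-D3(BJ)/def2-SVP and at ωB97M-V/def2-TZVP.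

How often such an estimate holds was counted on some computed cases of the class; for further cases it may hold less often.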